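What barrier does the calculation give for this step at each of three levels of theory, and how far apart do those values lie?

On the alkyne `[CH:3]#[C:7]c1cccc(Cl)c1`, C7 carries the chlorophenyl ring and C3, the terminal carbon, carries one hydrogen. On `C[B:9](C)[Cl:8]`, B9 carries two methyl groups and Cl8. The drawn reaction is `Clc1cccc([C:7]#[CH:3])c1.C[B:9](C)[Cl:8]>>C[B:9](C)/[C:7](c1cccc(Cl)c1)=[CH:3]\[Cl:8]`. Reading across the arrow, B9 ends up on C7 and Cl8 ends up on C3: C7-B9 forms, C3-Cl8 forms and B9-Cl8 breaks. That makes two bonds that form and one that breaks. C7-C3 is drawn triple on the left and double on the right. The two methyl groups stay on B9, the hydrogen stays on C3, and the chlorine on the ring takes no part in the drawn change.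

The step drawn here, read from left to right, is a haloboration of an alkyne, boron and the halogen adding to one side over four centres.

The saddle point and the minima on both sides were optimised at B3LYP-D3(BJ)/def2-SVP. The other two levels, B3LYP-D3(BJ)/6-31G(d) and ωB97M-V/def2-TZVP, are single points on those structures. What happens to the barrier on going to the first of these? What happens on going to the second?

What follows is electronic energy at B3LYP-D3(BJ)/def2-SVP in the gas phase, with each barrier counted from the separated molecules, wherever nothing else is named. For the change of basis set alone, with B3LYP-D3(BJ)/def2-SVP as the reference, B3LYP-D3(BJ)/6-31G(d)//B3LYP-D3(BJ)/def2-SVP moves the barrier, counted from the separated molecules, by no more than 0.9 kcal/mol, in electronic energy in the gas phase: the two values count as about the same. For the change of both functional and basis set, with B3LYP-D3(BJ)/def2-SVP as the reference, ωB97M-V/def2-TZVP//B3LYP-D3(BJ)/def2-SVP gives a barrier, counted from the separated molecules, that is 2.2 kcal/mol higher, in electronic energy in the gas phase.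

How high is the barrier itself at each level? In the calculation, one set of structures, the saddle point and the minima on both sides as optimised at B3LYP-D3(BJ)/def2-SVP, gives a barrier in electronic energy above the separated molecules in the gas phase of 19.3 kcal/mol at B3LYP-D3(BJ)/def2-SVP, 18.4 kcal/mol at B3LYP-D3(BJ)/6-31G(d) and 21.5 kcal/mol at ωB97M-V/def2-TZVP.

How do the two ends of the step lie with respect to each other? The step from the reactants to the product comes with a -12.5 kcal/mol reaction energy between the separate, relaxed molecules of the two sides, in electronic energy at B3LYP-D3(BJ)/def2-SVP in the gas phase. Beside it stands a -13.7 kcal/mol reaction energy between the separate, relaxed molecules of the two sides, in electronic energy at B3LYP-D3(BJ)/6-31G(d)//B3LYP-D3(BJ)/def2-SVP in the gas phase. The third value is a -9.7 kcal/mol reaction energy between the separate, relaxed molecules of the two sides, in electronic energy at ωB97M-V/def2-TZVP//B3LYP-D3(BJ)/def2-SVP in the gas phase.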